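Two bonds have to be made in `C/[N+:4]([O-:9])=[CH:2]/C1CC1.C[C:3](C)=[S:8]>>C[N:4]1[O:9][C:3](C)(C)[S:8][C@H:2]1C1CC1`: C2-S8 and O9-C3. The same drawing holds two double bonds that are spent: C2-N4 drops to a single bond, and S8-C3 drops to a single bond. Neither of these two links is lost, and no bond is drawn as broken outright.

On the left stands `C/[N+:4]([O-:9])=[CH:2]/C1CC1`. Its three atoms C2, N4 and O9 form the unit that takes part: N4 carries a methyl group and the formal positive charge, O9 carries the formal negative charge, and C2 carries a hydrogen and the cyclopropyl ring. Its partner is `C[C:3](C)=[S:8]`, where C3 bears two methyl groups and S8 is joined to C3 alone. These two atoms, C3 and S8, are the ones that enter the new ring. In `C[N:4]1[O:9][C:3](C)(C)[S:8][C@H:2]1C1CC1` the ring runs through N4, O9, C3, S8 and C2 and back to N4. O9 is now joined to N4 and C3, S8 to C3 and C2, and N4 and O9 carry no formal charge. C2 has become a stereocentre, and each substituent stays on the atom where it stood.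

The step drawn here, read from left to right, is a 1,3-dipolar cycloaddition of a nitrone to a thiocarbonyl group.

What the drawings leave open is the height of the barrier, the place of the transition state along the path, and the distance the bond changes have covered there. Those are matters for the calculation. Throughout, the level is B3LYP-D3(BJ)/def2-SVP in the gas phase, the energies are given in electronic energy and a barrier is counted from the complex of the two partners, unless something else is named. For the bonds, the bond orders are of Wiberg's kind, in the IAO basis. The path runs in one stage.

The atoms to watch are C2 and S8 in one pair and O9 and C3 in the other: at 50% of the stretch of the path in which the bonds change, the electronic energy at B3LYP-D3(BJ)/def2-SVP in the gas phase is 5.8 kcal/mol above the complex of the two partners, with C2-S8 at 2.61 Å (bond order 0.26), O9-C3 at 2.00 Å (0.38). Where does the transition state lie? The transition state comes at 53% of the stretch of the path in which the bonds change. How high is the barrier? The climb comes out as a 6.0 kcal/mol barrier at B3LYP-D3(BJ)/def2-SVP in the gas phase, in electronic energy, above the complex of the two partners. Beside it stands a 7.1 kcal/mol barrier at ωB97M-V/def2-TZVP//B3LYP-D3(BJ)/def2-SVP in the gas phase, in electronic energy, above the complex of the two partners. How far have the bond changes come at the transition state? Judged by how far the bond changes have come at the transition state, 38% on average (under 40% early, over 60% late), the transition state is early; the per cent of the stretch says where it lies on the way, which is another measure.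

Then C2-S8 and O9-C3 are the bonds to look at again: at 99% of the stretch of the path in which the bonds change, the electronic energy at B3LYP-D3(BJ)/def2-SVP in the gas phase is 9.9 kcal/mol below the complex of the two partners, with C2-S8 at 1.99 Å (bond order 0.85), O9-C3 at 1.48 Å (0.88). From the point at 99% of that stretch the energy has 2.9 kcal/mol yet to fall to the minimum at the product end of the path. The calculation gives a reaction energy of -12.8 kcal/mol at B3LYP-D3(BJ)/def2-SVP in the gas phase, in electronic energy, between the minima at the two ends of the path.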